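How high is the barrier of the step `O=C(c1ccc([N+](=O)[O-])cc1)[C@H]1C[C@@H:7]2[N:5]=[N:9][C@H:4]1[CH:1]=[N:8]2>>O=C(c1ccc([N+](=O)[O-])cc1)[C@H]1C[CH:7]=[N:8][CH:1]=[CH:4]1.[N:9]#[N:5]`, and what does its transition state look like?

The forecaster pictured the azo bridge between C4 and C7 leaving as dinitrogen, with C4-N9 and N5-C7 cleaving at once. The step drawn here, read from left to right, is a retro-Diels-Alder loss of dinitrogen from the bicyclic adduct of an azine and an alkene. The drawing joins C4 and C7 by three bridges of two atoms each: N9 and N5, then C1 and N8, then the methylene carbon and the carbon bearing the aryl ketone. C4 is bonded to that ketone-bearing carbon, and C7 lies between the methylene carbon and N8. As drawn, two bonds break, C4-N9 and N5-C7. N9-N5 rises to a triple bond, C7-N8 and C4-C1 rise to double bonds, and N8-C1 drops to a single bond. A six-membered ring remains beside dinitrogen.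

The forecaster reasoned that making the very strong nitrogen triple bond and conjugating the new carbon-carbon double bond with the imine would supply a large driving force. The transition state should then come early, with both breaking bonds stretched moderately past their normal lengths. The forecaster reasoned that C4 would accommodate developing electron density or radical character better than C7 because of its new double bond to C1 and its neighbour bearing the aryl ketone. C4-N9 was expected to be the longer of the two at the transition state. The forecaster argued that a product side so far down would keep the barrier below that of an unactivated azo-bridged bicycle. It reasoned that the barrier should stay real because two sigma bonds would have to loosen together.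

Now the calculation. What follows is electronic energy at ωB97M-V/def2-TZVP on geometries from B3LYP-D3(BJ)/def2-SVP in the gas phase wherever nothing else is named, with each barrier counted from the reactant at its lowest located minimum. The saddle point has a single imaginary frequency of 508i cm-1. The path runs in one stage. The climb to that saddle point comes out as an 11.8 kcal/mol barrier in electronic energy above the reactant at its lowest located minimum at ωB97M-V/def2-TZVP//B3LYP-D3(BJ)/def2-SVP in the gas phase. The blind forecast of 18.0 kcal/mol for the barrier in electronic energy above the reactant at its lowest located minimum at ωB97M-V/def2-TZVP//B3LYP-D3(BJ)/def2-SVP in the gas phase lies 6.2 kcal/mol over the calculated value. The whole step has a reaction energy in electronic energy between the separate, relaxed molecules of the two sides at ωB97M-V/def2-TZVP//B3LYP-D3(BJ)/def2-SVP in the gas phase that comes to -33.4 kcal/mol.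

Next come the two breaking bonds. The optimised structure of the bicycle has C4-N9 at 1.51 Å at the reactant end of the path and N5-C7 at 1.51 Å. The saddle point has C4-N9 at 1.86 Å at the transition state. The forecast of 2.15 Å for C4-N9 is 0.29 Å longer than the calculated value. The second breaking bond stands at N5-C7 at 1.78 Å. The forecast of 2.05 Å for N5-C7 is 0.27 Å longer than the calculated value. N5-C7 at the transition state, 1.78 Å, is shorter than C4-N9, 1.86 Å.

The charges are IAO charges and the bond orders are of Wiberg's kind, in the IAO basis, at B3LYP-D3(BJ)/def2-SVP. The saddle point shows C4-N9 with a bond order of 0.56 at the transition state and N5-C7 with a bond order of 0.60. Around these stand C4-C1 with a bond order of 1.25, C7-N8 with a bond order of 1.25 and N9-N5 with a bond order of 2.33. The ring also holds N8-C1 with a bond order of 1.59. C4-N9 makes up 53% of the stretching of the two breaking bonds in the imaginary mode, and N5-C7 makes up 47% of the stretching of the two breaking bonds in the imaginary mode. C4-N9 and N5-C7 are about equally far along at the transition state. C4-N9 stands at 40% of its change in bond order at the transition state, and N5-C7 stands at 35% of its change in bond order. On average the two breaking bonds stand at 38% of their change in bond order. The blind forecast that the transition state would be early holds: the transition state is early.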